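What becomes of the barrier when the two groups on boron are exchanged and nothing else in the molecule is touched?

The case is a shift of boron from carbon to oxygen, drawn here for the 4-pyridyl member as `C[C:5](=[O:8])[CH2:1][B:7](c1ccncc1)c1ccncc1>>C[C:5]([O:8][B:7](c1ccncc1)c1ccncc1)=[CH2:1]` and for the ethyl member as `CC[B:7](CC)[CH2:1][C:5](C)=[O:8]>>CC[B:7](CC)[O:8][C:5](C)=[CH2:1]`. On both sides of the arrow B7 keeps its two groups, and its third partner changes from C1 to O8. B7-O8 forms and B7-C1 breaks. C1-C5 rises to a double bond and C5-O8 drops to a single bond. C5 also carries a methyl group, which is the same in both members.

The exchange sits on B7 itself, an atom that gains one bond and loses another in this step. Each 4-pyridyl group is bonded to B7 through the ring carbon opposite the ring nitrogen, and each ethyl group through its methylene carbon. Two questions are open. Does the exchange at B7 alter the barrier, and in which direction? And what do the two bonds at B7 look like at each transition state?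

In what follows, energies are given in electronic energy at ωB97M-V/def2-TZVP//B3LYP-D3(BJ)/def2-SVP in the gas phase, unless something else is named, and a barrier is counted from the reactant at its lowest located minimum. In the calculation, going from the ethyl member to the 4-pyridyl member lowers the barrier in electronic energy above the reactant at its lowest located minimum at ωB97M-V/def2-TZVP//B3LYP-D3(BJ)/def2-SVP in the gas phase by 2.1 kcal/mol, from 7.9 kcal/mol to 5.8 kcal/mol.

The transition states come next, and a note on terms belongs here: by bond order is meant the Wiberg bond order in the IAO basis, at B3LYP-D3(BJ)/def2-SVP. B7 carries the exchanged groups, and the forming and the breaking bond both end on it. The bond to ask about is B7-O8, then B7-C1. Which of the two has come further at the transition state of the 4-pyridyl member? The optimised structure answers directly: B7-O8 is further along than B7-C1 at the transition state of the 4-pyridyl member.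

How do the members stand side by side in these two bonds and in the evenness of the change? Set against each other in the calculation, the two members are about the same in the B7-O8 distance, the B7-C1 distance, the mean share of their change in bond order that the two forming and breaking bonds have made and the synchronicity, all at the transition state. As for the position on the path, the transition state is central in both members.

Where does the step end? Both products have B7 on O8 and a methylene end at C1, doubly bonded to C5. For the finished step, the calculation reports that the reaction energy in electronic energy between the separate, relaxed molecules of the two sides at ωB97M-V/def2-TZVP//B3LYP-D3(BJ)/def2-SVP in the gas phase for the 4-pyridyl member, -15.3 kcal/mol, is higher than that for the ethyl member, -17.1 kcal/mol.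

How do the two barriers stand at the level used for the geometries? Computed there, the barrier in electronic energy above the reactant at its lowest located minimum at B3LYP-D3(BJ)/def2-SVP in the gas phase for the 4-pyridyl member, 8.8 kcal/mol, is lower than that for the ethyl member, 10.0 kcal/mol.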